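What is the barrier of this step in two kinds of calculation, and what do I allow for on a next step like it?

Let us begin with what sits on the reacting atoms in `COC(=O)c1ccc(C[CH2:9][C:1](=O)[CH:3]=[N+:5]=[N-:4])cc1>>COC(=O)c1ccc(C[CH2:9][CH:3]=[C:1]=O)cc1.[N:5]#[N:4]`. As drawn, from left to right, this step is a Wolff rearrangement.

Take the reactant atom by atom. C1 is a ketone carbon with three neighbours: its oxygen, C3 and C9. C3 carries one hydrogen and the diazo group, so it is the carbon of an alpha-diazo ketone. In that group N5 is joined to C3 and bears the positive formal charge, while N4 stands at the end and bears the negative one. C9 is a methylene carbon. Its other neighbour is a second methylene, which links the chain to a benzene ring, and the methyl ester group stands para to the chain on that ring.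

One bond forms and two break. C3-N5 breaks, and N5 departs with N4 as dinitrogen, `[N:5]#[N:4]`, whose N5-N4 bond is drawn triple. C9-C1 breaks and C9-C3 forms, which shifts the methylene carbon C9 from the carbonyl carbon onto the former diazo carbon. C1-C3 rises to a double bond.

The organic product, `COC(=O)c1ccc(C[CH2:9][CH:3]=[C:1]=O)cc1`, is a ketene. Its C1 now has two neighbours, each joined by a double bond, and its C3 bears C9 and one hydrogen.

The geometries come from B3LYP-D3(BJ)/def2-SVP; the barriers, electronic energies in the gas phase, count from the reactant at its lowest located minimum. Between M06-2X/def2-TZVP and ωB97M-V/def2-TZVP this step's barrier moves by -3.8 kcal/mol: from 38.9 kcal/mol to 35.1 kcal/mol. Eight of ten of the 107 steps of its class computed alike show a move between -4.3 kcal/mol and -3.7 kcal/mol, with a median of -4.0 kcal/mol: this step lies inside that span. For a next step computed alike expect the barrier at ωB97M-V/def2-TZVP within 0.3 kcal/mol of its barrier at M06-2X/def2-TZVP plus the class's median: of the steps counted, eight of ten or more bear that out. Taken as it is, this step's barrier at M06-2X/def2-TZVP misses the one at ωB97M-V/def2-TZVP by 3.8 kcal/mol; adding the median gives 34.9 kcal/mol and leaves 0.2 kcal/mol: within the allowance. This step is one of the 107 steps counted.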